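Let us read the groups off the board: `O=C1[C@@H:7](O)C(C)(C(=C1C(CC(C)C)=O)OC)C.C1(=O)c2ccccc2C([N:8]1[O:9])=O>>C1(OC)=C(C(=O)[C:7](O)C1(C)C)C(CC(C)C)=O.C1(c2ccccc2C(=O)[N:8]1[OH:9])=O`. The substrate holds a five-membered ring. C7 bears a hydroxy group and H7. One ring neighbour of C7 is the ketone carbon, and the other is a carbon with two methyl groups. On the partner, O9 sits on N8, and N8 lies between the two carbonyl groups of the phthalimide oxyl. Across these two molecules C7-H7 breaks and H7-O9 forms.

The reaction is a hydrogen atom transfer to the phthalimide N-oxyl radical.

The forecaster saw the structures, the changing bonds, the method and the questions, and no number. The forecaster reasoned that the hydroxy lone pair would donate into the radical centre at C7. It reasoned that the adjacent carbonyl would delocalise that radical too. The forecaster concluded that the carbon-hydrogen bond at C7 should be weaker than the oxygen-hydrogen bond formed at O9. It expected the hydroxy oxygen to supply electron density to the electrophilic oxyl at the saddle point. It expected the carbonyl to withdraw some of that density. The forecaster judged that the transition state should be somewhat early. It expected the carbon-hydrogen bond to be stretched from its normal length there. It expected the forming oxygen-hydrogen bond to be long.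

Now we set the pictures side by side. On the reactant side we read C7-H7 at 1.10 Å at the path's reactant end. The saddle point shows 1.27 Å for H7-O9 and 1.29 Å for C7-H7. On the forming bond: the guess of 1.25 Å for H7-O9 came out 0.02 Å too short. The forecast of 1.27 Å for C7-H7 came out 0.02 Å too short. On the product side we read H7-O9 at 0.99 Å at the path's end. The nitrogen-oxygen link of the partner deserves a look too, and across the three pictures we read N8-O9 at 1.25 Å in the path's first minimum, N8-O9 at 1.32 Å in the transition state and N8-O9 at 1.36 Å at the path's end.

How high is the barrier, and where does the step finish? The coordinates and energies were computed with OrbMol v2, which is a neural network potential. The potential aims to copy ωB97M-V/def2-TZVPD. A small network taught on like steps at the potential's target DFT level adjusted the electronic energies and left the geometries unchanged. For the energies, barriers count from the complex of the two partners, as gas-phase electronic energy. The computation returns a barrier that comes to 18.8 kcal/mol. The blind forecast of 11.0 kcal/mol for the barrier was 7.8 kcal/mol too low. For the step as a whole we arrive at a reaction energy that comes to -6.9 kcal/mol from one end of the path to the other, where the products lie together as one complex. Only one starting conformer and arrangement of the partners was followed. Electronic energies contain no zero-point energy, while a hydrogen moves in this step. The drawing leaves out a hydrogen bond from the former H7 to a carbonyl oxygen (four bonds from C7), present at the end.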